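We start from what the drawing gives us: `Fc1ccccc1[C:1]([C:2]1=[C:3]([CH3:5])CCC1)=[O:6]>>Fc1ccccc1/[C:1](=[C:2]1\CCC[C:3]1=[CH2:5])[OH:6]`. The ring on the left has five members and one double bond. That double bond is C2-C3, and each of its carbons carries a group. C2 bears C1, the carbonyl carbon with O6 on it and a fluorophenyl ring beside it. C3 bears the methyl carbon C5. On the right, the former H5 sits on O6. So the H5-C5 bond breaks and the H5-O6 bond forms. C5-C3 rises to a double bond and C2-C1 rises to a double bond, while C3-C2 drops to a single bond and C1-O6 drops to a single bond.

As drawn, from left to right, this step is a [1,5] sigmatropic shift of hydrogen from a methyl group, cis to the carbonyl group, to the oxygen of an enone or enal, giving a dienol.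

What should we have expected from the structures alone? The forecaster reasoned that the methyl carbon-hydrogen bond would have to stretch before the oxygen came close enough to take the hydrogen. It reasoned that the atoms of the cyclic arrangement would also have to approach one plane. It thought the adjacent alkene should activate the methyl hydrogens somewhat, and that the cyclic array of electrons should help the transition state a little. For the overall energy, the forecaster argued that a ketone going to an enol should cost energy, because the carbon-oxygen double bond would be worth more than the carbon-carbon double bond gained. It expected the conjugated diene and the aryl group on the enol double bond to pay back part of that cost. It still expected the dienol to lie above the ketone.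

Now we need a convention for the board: energies are given in electronic energy at ωB97M-V/def2-TZVP//B3LYP-D3(BJ)/def2-SVP in the gas phase and a barrier is counted from the reactant at its lowest located minimum, unless something else is named. The climb comes out as a barrier of 32.0 kcal/mol in electronic energy above the reactant at its lowest located minimum at ωB97M-V/def2-TZVP//B3LYP-D3(BJ)/def2-SVP in the gas phase. The blind forecast of 37.0 kcal/mol for the barrier in electronic energy above the reactant at its lowest located minimum at ωB97M-V/def2-TZVP//B3LYP-D3(BJ)/def2-SVP in the gas phase was 5.0 kcal/mol too high.

We can now walk through the kinds of energy, beginning from the bare electronic energy. Zero-point energy is the energy of vibration that every molecule keeps even in its lowest vibrational state. With that term included, we write down a barrier of 29.2 kcal/mol in electronic energy with zero-point energy above the reactant at its lowest located minimum at ωB97M-V/def2-TZVP//B3LYP-D3(BJ)/def2-SVP in the gas phase. Enthalpy comes next, with a barrier of 28.5 kcal/mol in enthalpy above the reactant at its lowest located minimum at ωB97M-V/def2-TZVP//B3LYP-D3(BJ)/def2-SVP in the gas phase. For the harmonic treatment we put up a barrier of 30.1 kcal/mol in free energy (harmonic, 1 atm) above the reactant at its lowest located minimum at ωB97M-V/def2-TZVP//B3LYP-D3(BJ)/def2-SVP in the gas phase. Treating the low modes after Grimme, we have a barrier of 29.9 kcal/mol in free energy (low modes after Grimme, 1 atm) above the reactant at its lowest located minimum at ωB97M-V/def2-TZVP//B3LYP-D3(BJ)/def2-SVP in the gas phase. With the standard state changed as well, the board carries a barrier of 29.9 kcal/mol in free energy (low modes after Grimme, 1 M) above the reactant at its lowest located minimum at ωB97M-V/def2-TZVP//B3LYP-D3(BJ)/def2-SVP in the gas phase.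

Where does the count begin? The minimum at the reactant end of the path is a starting point of its own, and from it we note a barrier of 31.6 kcal/mol in electronic energy above the minimum at the reactant end of the path at ωB97M-V/def2-TZVP//B3LYP-D3(BJ)/def2-SVP in the gas phase.

Where does the step lead? We start with a reaction energy that comes to 12.3 kcal/mol in electronic energy between the minima at the two ends of the path at B3LYP-D3(BJ)/def2-SVP in the gas phase. We then have a reaction energy that comes to 12.7 kcal/mol in electronic energy between the minima at the two ends of the path at ωB97M-V/def2-TZVP//B3LYP-D3(BJ)/def2-SVP in the gas phase. Next comes a reaction energy that comes to 13.1 kcal/mol in electronic energy between the reactant and the product, each at its lowest located minimum at ωB97M-V/def2-TZVP//B3LYP-D3(BJ)/def2-SVP in the gas phase. The blind forecast of 9.0 kcal/mol for the reaction energy in electronic energy between the reactant and the product, each at its lowest located minimum at ωB97M-V/def2-TZVP//B3LYP-D3(BJ)/def2-SVP in the gas phase was 4.1 kcal/mol too low.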